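`C[S@@:2]([CH2:6][CH3:3])=[N:8]S(=O)(=O)c1ccccc1Cl`

Which groups sit at the reacting atoms? Sulfur S2 carries a methyl group, an ethyl group and a double bond to nitrogen N8. N8 carries a sulfonyl group, whose benzene ring has a chlorine ortho to the sulfonyl sulfur, and it bears no hydrogen. The ethyl group is joined to S2 through its methylene carbon C6. Its methyl carbon C3 bears three hydrogens, one of them named H3. S2 is drawn with a defined configuration.

What does the drawing do with these atoms? The reaction as drawn is `C[S@@:2]([CH2:6][CH3:3])=[N:8]S(=O)(=O)c1ccccc1Cl>>[CH2:3]=[CH2:6].C[S:2][NH:8]S(=O)(=O)c1ccccc1Cl`.

As drawn, from left to right, this step is a syn elimination of a sulfilimine over five centres, the nitrogen taking the beta hydrogen, giving an alkene and a sulfenamide.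

How many molecules stand on each side? The left side holds one molecule, the sulfilimine `CC[S@](C)=NS(=O)(=O)c1ccccc1Cl`. The right side holds two: ethene `C=C` and the sulfenamide `CSNS(=O)(=O)c1ccccc1Cl`.

Which bonds are new on the product side, and which are gone? The bond H3-N8 forms, and it is the new N-H bond of the sulfenamide. The bond C3-H3 breaks. The bond C6-S2 breaks as well, and this separates the two carbons from sulfur. C3-C6, a single bond in the ethyl group, rises to a double bond in ethene. The bond between sulfur and nitrogen is drawn double on the left and single on the right.

What sits at the reacting atoms on the product side? The sulfur of the sulfenamide is divalent and no longer a stereocentre. C3 and C6 are the two methylene ends of ethene.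

Each reaction energy is the difference between the separate, relaxed molecules of the two sides: what the product side has, less what the reactant side has; the class is one in which one molecule becomes two; everything here is at B3LYP-D3(BJ)/def2-SVP in the gas phase, the geometries and harmonic frequencies too; each species counts as an ideal gas at 1 atm, 298.15 K.

This step's reaction energy is 2.4 kcal/mol in electronic energy and -12.0 kcal/mol in free energy: a correction of -14.4 kcal/mol.

By itself the entropy term is -12.3 kcal/mol: each of the two products has translation and rotation of its own, where the one reactant had a single share; the remaining -2.1 kcal/mol of the correction comes from zero-point energy and thermal enthalpy.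

Whatever the class, over 8,144 computed steps in which one molecule becomes two, the largest with 24 non-hydrogen atoms, the middle one of the corrections is -15.1 kcal/mol; four in five stay between -17.1 kcal/mol and -13.3 kcal/mol; without a class to go by, the estimate is the electronic reaction energy less 15.1 kcal/mol, give or take 2.0 kcal/mol. The margin is too narrow for some kinds of splitting, though, which take off about 18 kcal/mol.

In this class by itself 39 steps are counted: a median correction of -14.2 kcal/mol, with four in five from -15.4 kcal/mol to -13.5 kcal/mol; the step told here stands inside that range.

For a further step of the class: take 14.2 kcal/mol off its electronic reaction energy to obtain the one in free energy; margin 1.2 kcal/mol (how far that range reaches from its median); it is the correction's spread that the margin measures: how accurate the reaction energy is at this level is another matter.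

On this step, by the count of molecules alone, 2.4 kcal/mol less 15.1 kcal/mol gives -12.7 kcal/mol, 0.7 kcal/mol from the computed -12.0 kcal/mol: inside the count's margin of 2.0 kcal/mol.

Worked with the class's median, 2.4 kcal/mol less 14.2 kcal/mol comes to -11.8 kcal/mol, 0.2 kcal/mol from the computed -12.0 kcal/mol, inside the class's margin of 1.2 kcal/mol; on this step the class's rule is the closer of the two.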